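`c1ccc(OC[C@:6]2([Cl:5])[N:4]=[N:3]2)cc1`

Which bonds change when this diazirine gives up its nitrogen, and how high is the barrier of that step?

The reacting carbon, C6, carries a chlorine atom, Cl5, and a methylene carbon; that methylene carbon is bonded to an oxygen, which is bonded to a phenyl ring. Here is the reaction as drawn: `c1ccc(OC[C@:6]2([Cl:5])[N:4]=[N:3]2)cc1>>c1ccc(OC[C:6][Cl:5])cc1.[N:4]#[N:3]`. As drawn, from left to right, this step is a loss of dinitrogen from a diazirine to a carbene. The reactant holds a three-membered ring. Its members are C6, N3 and N4, and a double bond joins N3 to N4. Two bonds break, C6-N4 and C6-N3, and the ring opens. N4-N3 rises to a triple bond, and N3 and N4 leave as a dinitrogen molecule. The other product is the carbene, in which C6 is bonded only to Cl5 and to the methylene carbon.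

The geometries are those optimised in the gas phase, and a solvent model enters by single-point energies on them; every barrier is taken from the reactant at its lowest located minimum; every barrier here is an electronic energy at B3LYP-D3(BJ)/def2-SVP. In a conductor-like polarizable continuum model of acetonitrile this step's barrier is 33.3 kcal/mol; in the SMD (solvation model based on density) continuum model of acetonitrile it is 34.3 kcal/mol, and the shift is +1.0 kcal/mol. In the class as counted, 105 steps, the median shift of the barrier is +0.6 kcal/mol; eight of ten lie between +0.1 kcal/mol and +1.0 kcal/mol; this step is one of the counted; it lies at the upper edge of that span. Where a further step of this class comes in, add 0.6 kcal/mol to the value in the conductor-like model of acetonitrile, and the result estimates that step's barrier in the SMD model of acetonitrile, in most cases within 0.5 kcal/mol, the span's greatest distance from the median; the margin speaks of the shift alone and leaves open whether either model is right; the margin of this class is larger than half of its median shift (0.5 kcal/mol against 0.6 kcal/mol): in eight of ten counted steps the barrier shifts the same way, by +0.1 kcal/mol at one end and +1.0 kcal/mol at the other. This step's barrier by the rule is 33.3 kcal/mol plus 0.6 kcal/mol, which is 33.9 kcal/mol, while the SMD model of acetonitrile gives 34.3 kcal/mol; the gap, 0.4 kcal/mol, lies inside the margin; with nothing added the gap would be 1.0 kcal/mol.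

How often such an estimate holds was counted on some computed cases of the class; for further cases it may hold less often.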